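`[CH2:3]=[N+:1]=[N-:7].CCO[C:8]#[CH:5]>>CCO[C:8]1=[CH:5][CH2:3][N:1]=[N:7]1`

`[CH2:3]=[N+:1]=[N-:7].Fc1ccc([C:8]#[CH:5])cc1>>Fc1ccc([C:8]2=[CH:5][CH2:3][N:1]=[N:7]2)cc1`

One class holds both reactions shown: taken from left to right as drawn, either one is a 1,3-dipolar cycloaddition of a diazo compound to an alkyne.

One group is the only change between the two reactions: the ethoxy member has an ethoxy group where the 4-fluorophenyl member has a 4-fluorophenyl ring. Left-hand side, both cases: two molecules. One is diazomethane, with the methylene carbon C3 double-bonded to the central N1, which is bonded to the terminal N7; N1 carries the formal plus charge, N7 the minus. The other is a terminal alkyne, C5 triple-bonded to C8, with a hydrogen on C5 and the varied group on C8. Right-hand side: one neutral molecule, a five-membered ring running C8, C5, C3, N1, N7 and back to C8. Two bonds form, C3-C5 and N7-C8. No bond is gone outright. C3-N1 drops to a single bond, and C5-C8 drops to a double bond; the two formal charges are gone. The varied group stands on C8 on each side, directly on an atom whose bonds change: in the ethoxy member through its oxygen, in the 4-fluorophenyl member through a ring carbon, with the fluorine at the para position of that ring, further off.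

The reaction energies compared are electronic ones, from the single level B3LYP-D3(BJ)/def2-SVP; a reaction energy is, for both members, the difference between the separate, relaxed molecules of the two sides, left-hand side subtracted from right-hand side; the structures of reactants and products were optimised once, in the gas phase, and both media use them; reaction energies are ranked with their signs, the more negative being the lower, and not ranked at 1.0 kcal/mol or less apart.

Taken in the gas phase, the reaction energy is -64.1 kcal/mol in the ethoxy member's case and -56.2 kcal/mol in the 4-fluorophenyl member's; the two differ by 7.9 kcal/mol, with the ethoxy member the lower.

In a conductor-like polarizable continuum model of acetonitrile, -63.6 kcal/mol is computed as the reaction energy of the ethoxy member, -57.3 kcal/mol as that of the 4-fluorophenyl member; the two differ by 6.3 kcal/mol, with the ethoxy member the lower.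

The difference, the 4-fluorophenyl member's reaction energy less the ethoxy member's, is itself a reaction energy: that of a formal exchange, the 4-fluorophenyl member's reaction run forwards and the ethoxy member's run backwards.

As the medium changes, the ethoxy member's reaction energy shifts by +0.5 kcal/mol, the 4-fluorophenyl member's by -1.1 kcal/mol; the difference reads +7.9 kcal/mol in the gas phase and +6.3 kcal/mol in the conductor-like model of acetonitrile and so changes by 1.6 kcal/mol.

For this class the count runs over 329 pairs, which draw on 315 reactions: this change of medium shifts a reaction energy by 1.0 kcal/mol and the difference within a pair by 0.6 kcal/mol, median sizes; in eight pairs out of ten the difference changes by at most 1.6 kcal/mol; a lower member can be named in the gas phase in 261 pairs: in the conductor-like model of acetonitrile the same member is lower in 227, the other in none, and the call is too close in 34; that count includes this pair.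

Looking ahead to the next pair of this class, take the difference as it stands in the gas phase and use that value in the conductor-like model of acetonitrile: eight pairs out of ten stay within 1.6 kcal/mol; of the 261 ranked pairs the ranking survives in 227; single reaction energies are shifted more, but less than twice as much: 1.0 kcal/mol against 0.6 kcal/mol in the median; the accuracy of the continuum model is not what these counts test.

This pair's own difference changes by 1.6 kcal/mol between the two settings, within the rule's 1.6 kcal/mol; the ranking is the same both times: the ethoxy member lies lower in the gas phase and in the conductor-like model of acetonitrile.

How often such an estimate holds was counted on some computed cases of the class; for further cases it may hold less often.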